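Look at what sits on the reacting atoms in the structures as drawn: `[CH:2]#[N+:6][S-:9].CCO[CH:5]=[C:8](C)C>>CCO[C@@H:5]1[S:9][N:6]=[CH:2][C:8]1(C)C`. As drawn, from left to right, this step is a 1,3-dipolar cycloaddition of a nitrile sulfide to an alkene. What do you see on the left-hand molecule? It is the nitrile sulfide, a chain of three atoms: C2 carries one hydrogen, N6 stands in the middle with a formal plus charge, and S9 is the end of the chain with a formal minus charge. And on the alkene? C5 carries one hydrogen and, through its oxygen, the ethoxy group, while C8 carries two methyl groups. Which bonds must you draw? Two bonds form: C2-C8 joins the carbon end of the chain to the carbon with the methyl groups, and S9-C5 joins the sulfur to the carbon with the oxygen on it. C2-N6 drops to a double bond, and C8-C5 drops to a single bond. What do you get? A five-membered ring, read round as C5, S9, N6, C2, C8, with both formal charges gone and C5 drawn as a stereocentre. One level serves throughout, B3LYP-D3(BJ)/def2-SVP, and the energies are electronic; the structures are the gas-phase ones throughout, and a solvent model is laid on them in single-point calculations; a barrier is counted from the separated molecules. For this step a barrier of 2.2 kcal/mol in the gas phase stands beside one of 3.8 kcal/mol in a conductor-like polarizable continuum model of acetonitrile, a shift of +1.6 kcal/mol with the change of medium. In the class as counted, 570 steps, the shift of the barrier has +2.6 kcal/mol as its median and +1.7 kcal/mol to +4.4 kcal/mol as the span of eight in ten; this step is one of the counted; it lies below that span. As for a further step of this class, its barrier in the gas phase plus 2.6 kcal/mol stands for the one in the conductor-like model of acetonitrile, plus or minus 1.8 kcal/mol, the farthest that the span runs from its median; what the margin covers is the shift's spread among the counted steps, not a model's error; more than half of the median shift is margin here (1.8 kcal/mol of 2.6 kcal/mol): the direction carries to a further step, the size much less so. Worked through for this step, 2.2 kcal/mol plus 2.6 kcal/mol equals 4.8 kcal/mol; in the conductor-like model of acetonitrile the calculation finds 3.8 kcal/mol; the two lie 1.0 kcal/mol apart, inside the margin; without the 2.6 kcal/mol of the rule the gap is 1.6 kcal/mol; the margin goes by the span's longer side, so a step past the end that lies nearer the median may still be inside it.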